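How high is the barrier for this step? Good question, and the answer comes at the end, after we have read the drawing together: `[Rh+2:1]<-1<-2<-3<-4([O:4]C(=[O:3])C)(<-[n:2]5c(cc(nc5CCC)[C@@H](O)CO)-c5scc[cH:5]5)<-[c]5([c]1(C)[c-]4(C)[c]2(C)[c]53C)C>>[Rh+2:1]1<-2<-3<-4<-5(<-[n:2]6c(nc(cc6-c6scc[c:5]61)[C@@H](O)CO)CCC)(<-[c]1([c]2([c]3(C)[c]5([c-]14C)C)C)C)<-[O:4]=C(C)[OH:3]`

Both energies and geometries rest on a neural network potential named OrbMol v2. Begin with what sits on the metal. The ligands of Rh1 at the start include pentamethylcyclopentadienyl and acetate. Beside them sits N2, a nitrogen of a pyrimidine ring that carries a propyl group, a dihydroxyethyl group and a thiophene. That thiophene joins the pyrimidine at the carbon next to N2, and C5, the thiophene carbon neighbouring the joint, holds H5.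

Now name the event. In kind, the step is a metalation of an aromatic carbon by rhodium, with the proton passed to a bound carboxylate. By the drawing, Rh1-C5 and H5-O3 form, and C5-H5 breaks. Trace the new ring on the page: from Rh1 through N2, across the joint between the pyrimidine and the thiophene, and on to C5 and back to the metal, it is five-membered. At the end of the step, the acetate has become acetic acid, still attached to Rh1 through O4, with O3 carrying the former H5.

The drawing leaves some matters open. Is C5 already in touch with the metal? The drawing omits it, but at the start C5 is in contact with Rh1. What charge does the complex carry, and does a partner ion stand beside it? The whole holds one positive charge, and no counterion was included. Which form of the carboxylate begins the step? The start is the form with one arm of the carboxylate free, and the cost of getting there from the chelate is left out.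

Now follow the atoms, starting at the metal. Rh1-C5 is 2.61 Å in the reactant form, 2.22 Å at the saddle and 2.03 Å in the product form. Rh1-O4 is 2.06 Å in the reactant form, 2.11 Å at the saddle and 2.17 Å in the product form. Then turn to the travelling proton. C5-H5 is 1.08 Å in the reactant form and 1.33 Å at the transition state. At the saddle point H5-O3 is 1.31 Å, in the product form 0.98 Å. At the transition state the angle C5-H5-O3 comes to 167°. Finally, look at the angles around Rh1. The angle N2-Rh1-C5 is 78° at the saddle point and 79° in the product form. At the saddle point the angle O4-Rh1-C5 comes to 100°.

OrbMol v2 imitates ωB97M-V/def2-TZVPD; a small network taught at this level on like steps corrected the electronic energies. Back to your question, then. The scale is gas-phase electronic energy, from the first minimum. The step asks for a climb of 9.8 kcal/mol to the saddle point. The barrier is that of one initial conformer. The second minimum sits 6.0 kcal/mol below the first. Carry this along with both numbers: zero-point energy is missing from the electronic energies, while a hydrogen moves in this step.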